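Which bonds have to be made and broken, between which labelled atoms, in `COC(OC)[C:2]1=[CH:6][CH:1]=[CH:7][S:9][C:3]1(C)C>>COC(OC)[C:2](/[CH:6]=[CH:1]\[CH:7]=[S:9])=[C:3](C)C`, and what sits at those atoms?

As drawn, from left to right, this step is a six-electron ring opening of a 2H-thiopyran, in which the bond from sulfur to the saturated ring carbon breaks, to an open-chain thiocarbonyl compound with a cis middle double bond.

S9-C3 breaks, and it is the one link between two atoms that is gone outright; no two atoms that stand apart in the reactant are joined in the product. S9-C7 rises to a double bond, C3-C2 rises to a double bond, and C6-C1 rises to a double bond. C2-C6 drops to a single bond, and C1-C7 drops to a single bond.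

The reactant is a six-membered ring of five carbons and one sulfur, with two double bonds in the ring. In it, S9 is bonded to C7 and C3 and bears no further group. C3 carries two methyl groups and no hydrogen. C2 carries a dimethoxymethyl group, whose central carbon bears two methoxy groups and one hydrogen. C6, C1 and C7 each bear one hydrogen.

The product is an open chain running S9, C7, C1, C6, C2, C3. At one end stands a thiocarbonyl group, with S9 bonded to C7 alone. At the other end stands C3, a doubly bonded carbon with its two methyl groups. C2 is bonded to C3, C6 and the dimethoxymethyl group.

Reaction energies are differences between the reactant and the product, each at its lowest located minimum; the comparison is of electronic energies in the gas phase; only the level of the energy changes: the geometries are those of B3LYP-D3(BJ)/def2-SVP.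

The reaction energy of this step is 15.8 kcal/mol at B3LYP/def2-SVP, 19.2 kcal/mol at B3LYP-D3(BJ)/def2-SVP; the shift is +3.4 kcal/mol.

Over 290 counted steps of this class, the median shift is +2.7 kcal/mol and eight of ten fall between +1.4 kcal/mol and +4.0 kcal/mol; this step is among those counted and lies inside that span.

As to a further step of the class, add 2.7 kcal/mol to the value at B3LYP/def2-SVP, and the result estimates its reaction energy at B3LYP-D3(BJ)/def2-SVP, allowing 1.3 kcal/mol, that span's farthest reach from its median; the margin tells how well the one level can stand in for the other in this class, not how accurate either is.

This step by the rule: 15.8 kcal/mol plus 2.7 kcal/mol comes to 18.5 kcal/mol; at B3LYP-D3(BJ)/def2-SVP the calculation gives 19.2 kcal/mol; the difference, 0.7 kcal/mol, is inside the margin.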